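`[N-:4]=[N+:8]=[O:3].COC(=O)[CH:5]=[C:1](C)C`

Start with what hangs on the reacting atoms. C5 carries the ester group and one hydrogen, C1 carries two methyl groups, and a double bond joins the two carbons. The other molecule is a chain of three atoms, with N4 at one end, O3 at the other and N8 in the middle. The reaction as drawn is `[N-:4]=[N+:8]=[O:3].COC(=O)[CH:5]=[C:1](C)C>>COC(=O)[C@H:5]1[N:4]=[N:8][O:3][C:1]1(C)C`. The step drawn here, read from left to right, is a 1,3-dipolar cycloaddition of nitrous oxide to an alkene. Two bonds form, N4-C5 and O3-C1, and they close a five-membered ring. C1-C5 drops to a single bond, and so does O3-N8.

The forecaster reasoned that the small linear dipole would neither give nor take electrons well toward a simple alkene. It mistakenly thought the ester group on C5 should make that carbon the electrophilic end (that end is really the far carbon, C1), but it judged the match to be weak. The forecaster argued that the two methyl groups on C1 would raise the barrier somewhat. On the energy balance, one would expect two pi bonds traded for two sigma bonds to release energy. The forecaster expected the lost conjugation between ester and alkene to eat into that gain, and it expected the new ring to do the same. A reaction releasing some energy overall was the expected result.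

From here on, energies are given in electronic energy at ωB97M-V/def2-TZVP//B3LYP-D3(BJ)/def2-SVP in the gas phase and a barrier is counted from the separated molecules, unless something else is named. The calculation arrives at a barrier of 28.7 kcal/mol in electronic energy above the separated molecules at ωB97M-V/def2-TZVP//B3LYP-D3(BJ)/def2-SVP in the gas phase. The blind forecast of 33.0 kcal/mol for the barrier in electronic energy above the separated molecules at ωB97M-V/def2-TZVP//B3LYP-D3(BJ)/def2-SVP in the gas phase came out 4.3 kcal/mol too high.

Zero-point energy is the vibrational energy that a molecule keeps even at absolute zero. With that term included, the step has a barrier of 29.6 kcal/mol in electronic energy with zero-point energy above the separated molecules at ωB97M-V/def2-TZVP//B3LYP-D3(BJ)/def2-SVP in the gas phase. Enthalpy gives a barrier of 28.8 kcal/mol in enthalpy above the separated molecules at ωB97M-V/def2-TZVP//B3LYP-D3(BJ)/def2-SVP in the gas phase. In free energy the step stands at a barrier of 40.8 kcal/mol in free energy (harmonic, 1 atm) above the separated molecules at ωB97M-V/def2-TZVP//B3LYP-D3(BJ)/def2-SVP in the gas phase. With the low modes handled after Grimme, the figure is a barrier of 41.1 kcal/mol in free energy (low modes after Grimme, 1 atm) above the separated molecules at ωB97M-V/def2-TZVP//B3LYP-D3(BJ)/def2-SVP in the gas phase. Changing the standard state brings a barrier of 38.9 kcal/mol in free energy (harmonic, 1 M) above the separated molecules at ωB97M-V/def2-TZVP//B3LYP-D3(BJ)/def2-SVP in the gas phase and a barrier of 39.2 kcal/mol in free energy (low modes after Grimme, 1 M) above the separated molecules at ωB97M-V/def2-TZVP//B3LYP-D3(BJ)/def2-SVP in the gas phase.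

The count can also start from the complex that the two molecules form on meeting. From that complex the calculation measures a barrier of 32.3 kcal/mol in electronic energy above the complex of the two partners at ωB97M-V/def2-TZVP//B3LYP-D3(BJ)/def2-SVP in the gas phase. The same starting point with low modes after Grimme gives a barrier of 34.9 kcal/mol in free energy (low modes after Grimme, 1 atm) above the complex of the two partners at ωB97M-V/def2-TZVP//B3LYP-D3(BJ)/def2-SVP in the gas phase. Counted from the complex of the two partners the barrier in electronic energy at B3LYP-D3(BJ)/def2-SVP in the gas phase is 4.8 kcal/mol higher than counted from the separated molecules. Keep basis-set superposition in mind: with a double-zeta basis, partners that sit close use each other's basis functions, so the complex and the saddle point both come out a few kcal/mol too low relative to the separated molecules.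

Where does the step lead? The path ends with a reaction energy that comes to -4.9 kcal/mol in electronic energy between the minima at the two ends of the path at ωB97M-V/def2-TZVP//B3LYP-D3(BJ)/def2-SVP in the gas phase. It also carries a reaction energy that comes to 2.4 kcal/mol in electronic energy between the minima at the two ends of the path at B3LYP-D3(BJ)/def2-SVP in the gas phase. The step comes with a reaction energy that comes to -8.7 kcal/mol in electronic energy between the separate, relaxed molecules of the two sides at ωB97M-V/def2-TZVP//B3LYP-D3(BJ)/def2-SVP in the gas phase. The blind forecast of -8.0 kcal/mol for the reaction energy in electronic energy between the separate, relaxed molecules of the two sides at ωB97M-V/def2-TZVP//B3LYP-D3(BJ)/def2-SVP in the gas phase came out 0.7 kcal/mol too high, which counts as a hit.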